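Student: Given `C[C:3]1=[N+:6]([O-:9])CCC1.C[C:1](CO)=[CH2:4]>>C[C@@:3]12CCC[N:6]1[O:9][C@@:1](C)(CO)[CH2:4]2`, which bonds change, and how high is the barrier?

Tutor: Let us take it slowly, bond by bond. Two bonds have to be made: C3-C4 forms and O9-C1 forms. Nothing is drawn as broken outright, yet two double bonds go: C3-N6 drops to a single bond, and C4-C1 drops to a single bond.

Now the partners as drawn. The molecule `CC1=[N+]([O-])CCC1` is a five-membered ring with an oxygen on its nitrogen. In the labelled form, `C[C:3]1=[N+:6]([O-:9])CCC1`, C3 carries the methyl group and a double bond to N6, while N6 has a formal positive charge and O9 a formal negative one. The other partner, `C[C:1](CO)=[CH2:4]`, has a methyl group and a hydroxymethyl group on C1, and C4 is its methylene end.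

As drawn, from left to right, this step is a 1,3-dipolar cycloaddition of a nitrone to an alkene.

Read the new connections off the drawing. C3 takes C4 as its fourth neighbour, and O9 takes C1 as its second. N6 stays bonded to O9 and to C3, so the chain through these atoms closes on itself. The product, `C[C@:1]1(CO)[CH2:4][C@:3]2(C)CCC[N:6]2[O:9]1`, has two five-membered rings that share one bond, and it carries no formal charges. C3 and C1 are stereocentres in it, each with four different substituents.

That is what the drawing tells us, so let us turn to the calculation. The path has a single stage. From here on, energies are given in electronic energy at B3LYP-D3(BJ)/def2-SVP in the gas phase and a barrier is counted from the complex of the two partners, unless something else is named. Likewise, the bond orders are of Wiberg's kind, in the IAO basis.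

Where does the transition state lie? The transition state comes at 49% of the stretch of the path in which the bonds change. How far have the two forming bonds come there, in bond order? The two forming bonds have made 41% of their change in bond order at the transition state, on average: by that measure (under 40% early, over 60% late) it is central; where it lies on the way, in per cent of the stretch, is another measure. This transition state has the endo shape.

Look at C3-C4 and O9-C1: at 49% of the stretch of the path in which the bonds change, the electronic energy at B3LYP-D3(BJ)/def2-SVP in the gas phase is 22.7 kcal/mol above the complex of the two partners, with C3-C4 at 2.11 Å (bond order 0.44), O9-C1 at 2.13 Å (0.33).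

How high is the barrier, then? The calculation gives a barrier of 22.7 kcal/mol above the complex of the two partners, in electronic energy at B3LYP-D3(BJ)/def2-SVP in the gas phase. Beside it stands a barrier of 24.5 kcal/mol above the complex of the two partners, in electronic energy at ωB97M-V/def2-TZVP//B3LYP-D3(BJ)/def2-SVP in the gas phase.

Now go on along the path and stay with C3-C4 and O9-C1: at 98% of the stretch of the path in which the bonds change, the electronic energy at B3LYP-D3(BJ)/def2-SVP in the gas phase is 4.3 kcal/mol below the complex of the two partners, with C3-C4 at 1.60 Å (bond order 0.94), O9-C1 at 1.60 Å (0.81). At 98% of that stretch the path is not yet at its end: the energy there lies 5.7 kcal/mol above the minimum at the product end of the path. The calculation gives a reaction energy that comes to -10.0 kcal/mol between the minima at the two ends of the path, in electronic energy at B3LYP-D3(BJ)/def2-SVP in the gas phase.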